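`CCC(C)(C)[C:1]#[CH:7].C[S:5][OH:9]>>CCC(C)(C)[C:1](=[CH2:7])[S@:5](C)=[O:9]`

`CC(C)(C1CC1)[C:1]#[CH:7].C[S:5][OH:9]>>CC(C)(C1CC1)[C:1](=[CH2:7])[S@:5](C)=[O:9]`

The two reactions drawn here belong to one class: read from left to right, each is a syn addition of a sulfenic acid to an alkyne over five centres, giving the vinyl sulfoxide.

The ethyl member and the cyclopropyl member share the same sulfenic acid and the same terminal alkyne unit. The acid consists of a sulfur atom, S5, that carries a methyl group and a hydroxyl group made up of O9 and H9. The alkyne has C7 at its end, bearing one hydrogen, and C1 as its inner carbon, bonded to a quaternary carbon with two methyl groups. In both reactions the O9-H9 bond breaks, H9 ends up on C7 in the new C7-H9 bond, and S5 attaches to C1 in the new C1-S5 bond. The C7-C1 bond, triple in the alkyne, is double in the product, and the S5-O9 bond goes from single to double. The one group that differs is the remaining substituent on the quaternary carbon: an ethyl group in the ethyl member, a cyclopropyl group in the cyclopropyl member. The cyclopropyl group contains a three-membered ring. This varied group stands on no reacting atom: it is attached to the quaternary carbon, and that carbon is next to C1. In each product, C7 is a terminal methylene carbon, and C1 bears the quaternary carbon and S5, which holds its methyl group and O9.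

A barrier means, for both members, the height above the separated molecules; the geometries come from B3LYP-D3(BJ)/def2-SVP for both levels; the kind of energy and the medium stay the same throughout: electronic energy, in the gas phase; gaps of 1.0 kcal/mol or less are left uncalled.

At B3LYP-D3(BJ)/def2-SVP, the ethyl member has a barrier of 6.5 kcal/mol and the cyclopropyl member one of 7.4 kcal/mol, a gap of 0.9 kcal/mol: too close to call.

The ethyl member comes to a barrier of 8.7 kcal/mol at B3LYP-D3(BJ)/def2-TZVP, the cyclopropyl member to one of 9.8 kcal/mol; the ethyl member's is the lower by 1.1 kcal/mol.

The barriers move by +2.2 kcal/mol for the ethyl member and by +2.4 kcal/mol for the cyclopropyl member between B3LYP-D3(BJ)/def2-SVP and B3LYP-D3(BJ)/def2-TZVP: the gap (the cyclopropyl member's barrier less the ethyl member's) goes from +0.9 kcal/mol to +1.1 kcal/mol and so moves by 0.2 kcal/mol.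

Over 212 counted pairs, made of 169 reactions of this class, barriers move by 1.8 kcal/mol in the median, gaps by 0.3 kcal/mol, each taken without its sign; in eight of ten pairs the gap moves by 0.6 kcal/mol at most; of the 99 pairs whose gap is called at B3LYP-D3(BJ)/def2-SVP, the order is kept at B3LYP-D3(BJ)/def2-TZVP by 86, turned round by none and too close to call for 13; the count holds this pair too.

If a further pair of this class is in question, the gap at B3LYP-D3(BJ)/def2-TZVP is estimated as the gap at B3LYP-D3(BJ)/def2-SVP, plus or minus 0.6 kcal/mol in eight cases of ten; the barriers themselves move at least twice as far: 1.8 kcal/mol in the median against 0.3 kcal/mol; these numbers leave aside how near either level comes to the truth.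

With 0.2 kcal/mol, the move of this pair's gap lies within the 0.6 kcal/mol that eight of ten keep; and an order that cannot be called at B3LYP-D3(BJ)/def2-SVP is called at B3LYP-D3(BJ)/def2-TZVP: the lower barrier is the ethyl member's.

How often such an estimate holds was counted on some computed cases of the class; for further cases it may hold less often.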